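What does this step do to its atoms, and how far does its barrier depend on the calculation behind it?

Begin with the groups on the reacting atoms in `FC(F)(F)[C:6]#[N+:8][O-:2].C[C:7](C(F)(F)F)=[O:4]>>C[C@:7]1(C(F)(F)F)[O:2][N:8]=[C:6](C(F)(F)F)[O:4]1`: a trifluoromethyl group sits on C6, and C7 carries a methyl group and a second trifluoromethyl group. As drawn, from left to right, this step is a 1,3-dipolar cycloaddition of a nitrile oxide to a carbonyl group.

The nitrile oxide offers a chain of three reacting atoms: C6 is triple-bonded to N8, and N8 is singly bonded to O2. As drawn, N8 carries a positive formal charge and O2 a negative one. The other molecule is a ketone, and its reacting atoms are the two of the carbonyl group, with C7 double-bonded to O4. Neither C6 nor C7 has a hydrogen on it.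

The two ends of the chain are the atoms that take new partners, while N8 in the middle takes no new neighbour. C6-O4 forms, and this joins the carbon end of the chain to the carbonyl oxygen. O2-C7 forms, and this joins the oxygen end of the chain to the carbonyl carbon. At the saddle point the reacting atoms C6, N8, O2, C7 and O4 make up a ring of five atoms. O4-C7 drops to a single bond. C6-N8, a triple bond in the nitrile oxide as drawn, is a double bond in the product.

The product has a five-membered ring, closed by the two new bonds, and N8 and O2 carry no formal charge in it. C7 now bears the methyl group, its trifluoromethyl group, O2 and O4, and it is drawn as a stereocentre. C6 bears its trifluoromethyl group, O4 and the double bond to N8.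

Barriers from the separated molecules, in electronic energy, in the gas phase, on geometries optimised at B3LYP-D3(BJ)/def2-SVP.

From M06-2X/def2-TZVP to ωB97M-V/def2-TZVP this step's barrier goes from 15.6 kcal/mol to 12.5 kcal/mol: by -3.1 kcal/mol.

In its class, 53 steps computed alike, the same change comes to -3.3 kcal/mol in the median and to between -3.7 kcal/mol and -2.6 kcal/mol in eight of ten: this step lies inside that span.

For a next step of this class computed alike: add the class's median to the barrier at M06-2X/def2-TZVP and allow for 0.7 kcal/mol: in eight of ten or more of these steps the sum lay that near the barrier at ωB97M-V/def2-TZVP.

For this step the sum is 12.3 kcal/mol and the barrier at ωB97M-V/def2-TZVP 12.5 kcal/mol: 0.2 kcal/mol apart, within the allowance; with nothing added the two barriers lie 3.1 kcal/mol apart; this step is itself among the 53 steps counted.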